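What happens to the atoms in this step, and how far does its barrier depend on the kind of calculation behind it?

Start with the drawing, and with the groups on and next to the reacting atoms: `C[C:7](=[CH2:5])[C:6](C)=[O:2].C1C[CH:9]=[CH:8]O1>>C[C:7]1=[C:6](C)[O:2][C@H:9]2CCO[C@H:8]2[CH2:5]1`. As drawn, from left to right, this step is a hetero-Diels-Alder reaction of a heterodiene with an alkene.

The open-chain ketone `C[C:7](=[CH2:5])[C:6](C)=[O:2]` holds the heterodiene, the row of atoms O2, C6, C7 and C5. O2 is the carbonyl oxygen, bonded to C6 alone. C6 bears a methyl group, and so does its neighbour C7. C5 is a terminal methylene carbon, bonded to C7 and two hydrogens. The alkene is `C1C[CH:9]=[CH:8]O1`, a five-membered cyclic enol ether. Its double bond runs between C8 and C9, and each of these carbons bears one hydrogen. C8 is bonded to the ring oxygen. C9 is bonded to a ring methylene group.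

Two bonds form between the partners. C5-C8 forms, joining the methylene end of the heterodiene to the alkene carbon that bears the ring oxygen. O2-C9 forms, joining the carbonyl oxygen to the alkene carbon that bears the ring methylene group. Within the heterodiene, C6-O2 drops to a single bond, C5-C7 drops to a single bond, and C7-C6 rises to a double bond. In the alkene, C8-C9 drops to a single bond.

The product `C[C:7]1=[C:6](C)[O:2][C@H:9]2CCO[C@H:8]2[CH2:5]1` has a new six-membered ring, fused to the original five-membered ring along C8-C9. C6 and C7 each still bear a methyl group, and C8 and C9 are new stereocentres, each bearing its hydrogen.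

The geometries come from B3LYP-D3(BJ)/def2-SVP; the barriers, electronic energies in the gas phase, count from the separated molecules. This step's barrier reads 30.2 kcal/mol at B3LYP/def2-SVP and 21.1 kcal/mol at B3LYP-D3(BJ)/def2-SVP, a move by -9.1 kcal/mol. Over 153 steps of the class, computed alike, that change has a median of -7.4 kcal/mol; its middle eight tenths run from -8.5 kcal/mol to -6.5 kcal/mol: this step lies under the lower end of that span. The barrier at B3LYP/def2-SVP with the class's median added came within 1.1 kcal/mol of the barrier at B3LYP-D3(BJ)/def2-SVP in eight of ten or more of these steps: allow for as much on a next step of the class. On this step itself 30.2 kcal/mol with the median added gives 22.8 kcal/mol, 1.7 kcal/mol from the 21.1 kcal/mol at B3LYP-D3(BJ)/def2-SVP: outside that allowance.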